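In `C[C@:9]12[C@@H](C(N)=O)C[C@H:4]([CH:7]=[N:1]1)[N:5]=[N:2]2>>C[C:9]1=[N:1][CH:7]=[CH:4]C[C@@H]1C(N)=O.[N:5]#[N:2]`, do C9-N2 and N5-C4 both have to break, and what is made in their place?

As drawn, from left to right, this step is a retro-Diels-Alder loss of dinitrogen from the bridged adduct of an azine and an alkene or allene.

Yes, both of those bonds break, and no bond forms between atoms that were apart in the adduct: every bond on the product side joins atoms already bonded on the reactant side. The single reactant, `C[C@@:9]12[N:1]=[CH:7][C@@H:4](C[C@@H]1C(N)=O)[N:5]=[N:2]2`, is a bridged bicycle with C9 and C4 as its bridgeheads. Three bridges join these two atoms: N1 and C7 with a double bond between them, N2 and N5 with a double bond between them, and a saturated chain of two carbons. C9 carries a methyl group, while C4 and C7 each carry one hydrogen. The chain carbon bonded to C9 carries the primary amide group. None of N1, N2 and N5 carries a hydrogen. C9 and C4 are both stereocentres as drawn in the adduct, and neither is one in the product.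

The product side holds two molecules. One is dinitrogen, `[N:5]#[N:2]`, made of N5 and N2: the double bond of the bridge in the adduct is its triple bond. The other, `C[C:9]1=[N:1][CH:7]=[CH:4]C[C@@H]1C(N)=O`, has a single six-membered ring with one nitrogen atom in it. C9-N1 rises to a double bond, C7-N1 drops to a single bond, and C4-C7 rises to a double bond.

The geometries, the harmonic frequencies and the energies all come from one level, B3LYP-D3(BJ)/def2-SVP in the gas phase; each reaction energy is the difference between the separate, relaxed molecules of the two sides: what the product side has, less what the reactant side has; throughout this class one molecule becomes two. A correction of -4.2 kcal/mol leads from this step's reaction energy of -31.9 kcal/mol in electronic energy to -36.1 kcal/mol with zero-point energy. Every vibration keeps some energy even at absolute zero, its zero-point energy; two molecules made from one have fewer vibrations together than the one had. Across all classes, over 8,144 computed steps in which one molecule becomes two (none larger than 24 non-hydrogen atoms), the median correction is -3.8 kcal/mol, four in five from -5.0 kcal/mol to -2.4 kcal/mol; a step of an unknown class can go by this: take 3.8 kcal/mol off its electronic reaction energy, give or take 1.4 kcal/mol. Within the class, over 538 counted steps, the correction has its median at -4.1 kcal/mol; -4.4 kcal/mol to -3.8 kcal/mol holds four of five; the step told here stands inside that range. The reaction energy with zero-point energy of a further step of this class is estimated by its electronic reaction energy less 4.1 kcal/mol, the margin being 0.3 kcal/mol (how far that range reaches from its median); such a margin covers the correction alone and says nothing of how accurate either reaction energy is. Here the rule by the count of molecules yields -35.7 kcal/mol and the calculation -36.1 kcal/mol: a gap of 0.4 kcal/mol, inside that rule's margin of 1.4 kcal/mol. Worked with the class's median, -31.9 kcal/mol less 4.1 kcal/mol comes to -36.0 kcal/mol, 0.1 kcal/mol from the computed -36.1 kcal/mol, inside the class's margin of 0.3 kcal/mol; here the class's rule comes nearer.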